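Look at what sits on the labelled atoms in this reaction: `CC(C)(C)[C@H:9]1[CH:4]=[CH:2][CH2:8][O:1][C:3]1=O>>CC(C)(C)/[CH:9]=[CH:4]/[CH:2]=[CH2:8].O=[C:3]=[O:1]`. Start at C9. It carries a hydrogen and a tert-butyl group, and it stands between C4, one end of the ring double bond, and C3, the carbonyl carbon of the ester group. Next to C3 sits the ring oxygen O1, and O1 is joined to C8, a methylene carbon. C8 is joined in turn to C2, the second end of the ring double bond. Count round and you have a six-membered ring: C9, C4, C2, C8, O1, C3. What kind of ring is it? A cyclic ester with one carbon-carbon double bond, and with one stereocentre drawn, at C9.

Now read the right-hand side. What has left the ring? Carbon dioxide, `O=[C:3]=[O:1]`, built from C3, O1 and the carbonyl oxygen. What stays? The four-carbon chain C9, C4, C2, C8, drawn as the diene `[CH2:8]=[CH:2]/[CH:4]=[CH:9]/C(C)(C)C`, with the tert-butyl group still on C9 and the methylene carbon C8 now at the open end of the chain.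

Which bonds must change to get there? C9-C3 breaks, and C8-O1 breaks. Those are the two links that hold the carbon dioxide unit in the ring. C9-C4 rises to a double bond, and so does C2-C8. C4-C2 drops to a single bond, so the double bond of the ring has given way to two new ones on either side of it. O1-C3 rises to a double bond, which gives C3 its two carbon-oxygen double bonds. C9 now has just three neighbours, namely its hydrogen, the tert-butyl group and C4, so the stereocentre drawn there is gone.

How high is the barrier for all of this? No structure was relaxed in a solvent: each number there rests on single points at the gas-phase geometries and is set against the gas phase; energies are electronic, at B3LYP-D3(BJ)/def2-SVP, the barrier counted from the minimum at the reactant end of the path; 0.5 kcal/mol or less counts as about the same. For this loss of carbon dioxide from the ring, the calculation gives a barrier of 38.1 kcal/mol in the gas phase. For acetonitrile, the conductor-like model lowers the barrier by 1.6 kcal/mol; SMD lowers it by 1.1 kcal/mol. For toluene, the conductor-like model lowers the barrier by 0.8 kcal/mol; SMD lowers it by 0.4 kcal/mol: the second counts as about the same as in the gas phase. In the conductor-like model the barrier comes out 0.8 kcal/mol lower in acetonitrile than in toluene. Charges are IAO charges. The labelled atoms are the ring atoms C9, C4, C2, C8, O1 and C3 as drawn; at them C9-C3 and C8-O1 break, C9-C4, C2-C8 and O1-C3 rise to double bonds, and C4-C2 drops to a single bond. The labelled atoms bear about as much charge, whatever its sign, at the transition state as at the reactant end of the path. In every 100 steps computed alike whose labelled atoms bear about as much charge, signs aside, at the transition state, acetonitrile in the conductor-like model lowers the barrier in 51, raises it in 16 and leaves it about the same in 33: this step belongs to the 51 with the lower barrier; in SMD acetonitrile lowers this step's barrier.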